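`C/[N:7]=[C:5](\C(F)(F)F)[O:4][c:2]1ccc(-c2ccco2)cc1`

A: C2-N7 has to form and C2-O4 has to break, with C2 the ring carbon that carries the oxygen. For the 2-furyl member the whole change reads `C/[N:7]=[C:5](\C(F)(F)F)[O:4][c:2]1ccc(-c2ccco2)cc1>>C[N:7]([C:5](C(F)(F)F)=[O:4])[c:2]1ccc(-c2ccco2)cc1`.

B: And the bonds around C5?

A: O4-C5 rises to a double bond and C5-N7 drops to a single bond. C5 keeps its trifluoromethyl group and N7 keeps its methyl group, while the benzene ring passes from O4 to N7. The product of that member is `CN(C(=O)C(F)(F)F)c1ccc(-c2ccco2)cc1`.

B: What varies across the twelve members?

A: One group, on the ring carbon opposite C2. The atoms C2, O4, C5 and N7 are common to all of them. Compare `C/N=C(/Oc1ccc([N+](=O)[O-])cc1)C(F)(F)F`, the nitro member, with `C/N=C(/Oc1ccc(OC)cc1)C(F)(F)F`, the methoxy member.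

B: How do they sort as drawn?

A: By the atom that joins the group to the benzene ring. A carbonyl carbon does that in the formyl, propanoyl and methoxycarbonyl members, and that carbon bears a hydrogen, an ethyl group and a methoxy group in turn. An oxygen does it in the methoxy, ethoxy and methoxycarbonyloxy members. The methoxy and ethoxy groups differ by one methylene unit. A carbon of a second ring does it in the 2-furyl, 3-furyl and cyclopropyl members. In the 2-furyl member that carbon is bonded to the furyl oxygen, and in the 3-furyl member it is bonded to carbons alone. That leaves three: the methoxymethyl member, with a methylene carbon on the ring, the nitro member, with a nitrogen, and the chloro member, with a chlorine.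

B: Two questions, then. How high is the barrier in each member, and which other quantity moves with it?

A: For all energies from here on, unless something else is named, an energy here is an electronic energy at ωB97M-V/def2-TZVP on geometries from B3LYP-D3(BJ)/def2-SVP in the gas phase, and a barrier is counted from the reactant at its lowest located minimum. Side by side, the barrier in electronic energy above the reactant at its lowest located minimum at ωB97M-V/def2-TZVP//B3LYP-D3(BJ)/def2-SVP in the gas phase for the 2-furyl member, 43.6 kcal/mol, is higher than that for the nitro member, 39.7 kcal/mol.

B: And the methoxymethyl group against the formyl group?

A: In that pair, the barrier in electronic energy above the reactant at its lowest located minimum at ωB97M-V/def2-TZVP//B3LYP-D3(BJ)/def2-SVP in the gas phase for the formyl member, 40.4 kcal/mol, is lower than that for the methoxymethyl member, 43.8 kcal/mol.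

B: The other two carbonyl members?

A: For those two, the barrier in electronic energy above the reactant at its lowest located minimum at ωB97M-V/def2-TZVP//B3LYP-D3(BJ)/def2-SVP in the gas phase for the propanoyl member, 41.1 kcal/mol, and that for the methoxycarbonyl member, 41.1 kcal/mol, are about the same.

B: The cyclopropyl ring?

A: The calculation gives a barrier of 44.6 kcal/mol in electronic energy above the reactant at its lowest located minimum at ωB97M-V/def2-TZVP//B3LYP-D3(BJ)/def2-SVP in the gas phase for the cyclopropyl member.

B: The methoxy and ethoxy groups?

A: The highest barriers in electronic energy above the reactant at its lowest located minimum at ωB97M-V/def2-TZVP//B3LYP-D3(BJ)/def2-SVP in the gas phase in the series are about the same: 46.1 kcal/mol for the ethoxy member and 46.0 kcal/mol for the methoxy member.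

B: Chlorine on the ring, and the two members still open?

A: With chlorine, the computed value is a barrier of 43.8 kcal/mol in electronic energy above the reactant at its lowest located minimum at ωB97M-V/def2-TZVP//B3LYP-D3(BJ)/def2-SVP in the gas phase for the chloro member. For the remaining pair, the barrier in electronic energy above the reactant at its lowest located minimum at ωB97M-V/def2-TZVP//B3LYP-D3(BJ)/def2-SVP in the gas phase for the 3-furyl member, 43.8 kcal/mol, and that for the methoxycarbonyloxy member, 43.9 kcal/mol, are about the same. The twelve span a range of 6.4 kcal/mol between the lowest and the highest value of the barrier in electronic energy above the reactant at its lowest located minimum at ωB97M-V/def2-TZVP//B3LYP-D3(BJ)/def2-SVP in the gas phase in the series.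

B: Now the saddle points. What can the bonds tell us there?

A: Speaking of bond orders, by bond order is meant the Wiberg bond order in the IAO basis, at B3LYP-D3(BJ)/def2-SVP. The transition state is central in all twelve members.

B: Give me numbers for two members with different atoms on the ring.

A: On average the two forming and breaking bonds stand at 48% of their change in bond order at the transition state of the methoxy member. On average the two forming and breaking bonds stand at 46% of their change in bond order at the transition state of the nitro member.

B: Within the methoxy and chloro members, how do the two bonds stand against each other?

A: C2-O4 and C2-N7 are about equally far along at the transition state of the methoxy member. Likewise, at the transition state of the chloro member, C2-O4 and C2-N7 are about equally far along.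

B: Then the distances themselves, group by group as we sorted them.

A: Where a carbonyl carbon joins the ring, the optimised structures have 1.84 Å for C2-N7 and 1.71 Å for C2-O4 at the transition state of the formyl member, 1.86 Å for C2-N7 and 1.73 Å for C2-O4 at the transition state of the propanoyl member and 1.86 Å for C2-N7 and 1.74 Å for C2-O4 at the transition state of the methoxycarbonyl member. Where an oxygen joins it, the calculation finds 1.95 Å for C2-N7 and 1.83 Å for C2-O4 at the transition state of the methoxy member, 1.95 Å for C2-N7 and 1.83 Å for C2-O4 at the transition state of the ethoxy member and 1.92 Å for C2-N7 and 1.81 Å for C2-O4 at the transition state of the methoxycarbonyloxy member. With a second ring attached, the geometries carry 1.92 Å for C2-N7 and 1.80 Å for C2-O4 at the transition state of the 2-furyl member, 1.93 Å for C2-N7 and 1.81 Å for C2-O4 at the transition state of the 3-furyl member and 1.94 Å for C2-N7 and 1.82 Å for C2-O4 at the transition state of the cyclopropyl member. The three remaining saddle points have 1.93 Å for C2-N7 and 1.81 Å for C2-O4 at the transition state of the methoxymethyl member, 1.82 Å for C2-N7 and 1.69 Å for C2-O4 at the transition state of the nitro member and 1.92 Å for C2-N7 and 1.80 Å for C2-O4 at the transition state of the chloro member.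

B: Does the C2-N7 distance at the transition state go along with the barrier here?

A: Among the twelve members, in every pair that differs in both, the lower barrier in electronic energy above the reactant at its lowest located minimum at ωB97M-V/def2-TZVP//B3LYP-D3(BJ)/def2-SVP in the gas phase goes with the shorter C2-N7 distance at the transition state; in twelve further pairs the barrier differs though that distance does not.

B: Does the C2-O4 distance at the transition state go along with the barrier here?

A: Among the twelve members, in every pair that differs in both, the lower barrier in electronic energy above the reactant at its lowest located minimum at ωB97M-V/def2-TZVP//B3LYP-D3(BJ)/def2-SVP in the gas phase goes with the shorter C2-O4 distance at the transition state; in twelve further pairs the barrier differs though that distance does not.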